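How does the azide `C=CN=[N+]=[N-]` add across the alkene `C=C(C)Oc1ccccc1`, and what decides which end of one meets which end of the other?

Let us start with what is drawn. In `C=C[N:7]=[N+:5]=[N-:3]` three nitrogens stand in a row: N7 carries the vinyl group, N5 sits in the middle, and N3 is the bare terminal atom. In `C[C:8](Oc1ccccc1)=[CH2:1]` the double bond joins C8 and C1. C8 carries a methyl group and the phenoxy oxygen, while C1 is a plain methylene end. The azide offers two ends and the alkene offers two ends, so two pairings are possible.

Here are both of them. The substituted carbon at substituted nitrogen path forms N7-C8 and N3-C1: `C=C[N:7]=[N+:5]=[N-:3].C[C:8](Oc1ccccc1)=[CH2:1]>>C=C[N:7]1[N:5]=[N:3][CH2:1][C@:8]1(C)Oc1ccccc1`. The substituted carbon at terminal nitrogen path forms N7-C1 and N3-C8: `C=C[N:7]=[N+:5]=[N-:3].C[C:8](Oc1ccccc1)=[CH2:1]>>C=C[N:7]1[N:5]=[N:3][C@:8](C)(Oc2ccccc2)[CH2:1]1`. Each product holds a ring of five atoms, three nitrogens and two carbons. On both paths C8-C1 drops to a single bond, and so does N7-N5. The two products differ only in which ring nitrogen the oxygen-bearing carbon touches.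

What would one expect from the structures alone? The forecaster reasoned that the phenoxy group on C8 would push electron density onto C1. It reasoned that C1 would be the nucleophilic carbon and that the oxygen lone pair would stabilise positive character on C8. The forecaster thought that N3 would be the electrophilic end of the azide and that N7 would be its nucleophilic end. The forecaster thought that the vinyl group on N7 would leave this polarity in place. The forecaster reasoned that C1 should therefore bond to N3 and C8 to N7. The forecaster expected that the substituted carbon at substituted nitrogen path would have the lower barrier. The forecaster argued that the rival path would fight the distribution of charge. The forecaster also guessed how wide the gap between the two barriers would be.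

A word on the energies: unless something else is named, barriers are counted from the separated molecules and given in electronic energy, in the gas phase, at ωB97M-V/def2-TZVP//B3LYP-D3(BJ)/def2-SVP. The blind forecast that the substituted carbon at substituted nitrogen path would have the lower barrier holds: the barrier in electronic energy above the separated molecules at ωB97M-V/def2-TZVP//B3LYP-D3(BJ)/def2-SVP in the gas phase on the substituted carbon at terminal nitrogen path, 26.1 kcal/mol, is higher than that on the substituted carbon at substituted nitrogen path, 20.0 kcal/mol. The blind forecast of 4.0 kcal/mol for the gap by which the substituted carbon at substituted nitrogen path would lie below the other, both barriers taken in electronic energy above the separated molecules at ωB97M-V/def2-TZVP//B3LYP-D3(BJ)/def2-SVP in the gas phase, came out 2.1 kcal/mol too small.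

Now let us walk to each transition state and look at the two new bonds. Both saddle points hold the reacting atoms in a ring of five atoms. One definition comes in here: by bond order is meant the Wiberg bond order in the IAO basis, at B3LYP-D3(BJ)/def2-SVP.

Take the substituted carbon at substituted nitrogen path. Its saddle point shows lengths of 2.29 Å for N7-C8 and 2.05 Å for N3-C1 at the transition state of the substituted carbon at substituted nitrogen path. Going by bond order, N7-C8 has made 24% of its change in bond order, and N3-C1 has made 42% of its change in bond order. At the transition state of the substituted carbon at substituted nitrogen path, N7-C8 is less advanced than N3-C1.

Turn now to the substituted carbon at terminal nitrogen path, whose saddle point shows lengths of 2.13 Å for N7-C1 and 2.17 Å for N3-C8 at the transition state of the substituted carbon at terminal nitrogen path. Here N7-C1 has made 35% of its change in bond order, and N3-C8 has made 34% of its change in bond order.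

Where do these two saddle points sit along their paths? The transition state is early in both paths.

Now we can set the two paths side by side. Of the two, the substituted carbon at substituted nitrogen path is favoured over the substituted carbon at terminal nitrogen path, of the paths computed. As for the gap, the barrier in electronic energy above the separated molecules at ωB97M-V/def2-TZVP//B3LYP-D3(BJ)/def2-SVP in the gas phase of the substituted carbon at terminal nitrogen path lies 6.1 kcal/mol above that of the substituted carbon at substituted nitrogen path.

A second pair of barriers comes from the method that supplied the geometries: the barrier in electronic energy above the separated molecules at B3LYP-D3(BJ)/def2-SVP in the gas phase on the substituted carbon at substituted nitrogen path, 12.6 kcal/mol, is lower than that on the substituted carbon at terminal nitrogen path, 18.2 kcal/mol.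

Finally, look at the two products: the reaction energy in electronic energy between the separate, relaxed molecules of the two sides at ωB97M-V/def2-TZVP//B3LYP-D3(BJ)/def2-SVP in the gas phase on the substituted carbon at substituted nitrogen path, -31.6 kcal/mol, and that on the substituted carbon at terminal nitrogen path, -32.0 kcal/mol, are about the same.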